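How high is the barrier for the addition of `C#[N+][NH-]` to `C#CC1CC1`, and how does its value depend on the kind of energy, the level of theory and the solvent? In `[CH:6]#[N+:9][NH-:3]`, C6 carries one hydrogen and N3 carries one hydrogen and the negative formal charge, with N9 between them bearing the positive one. In `C1CC1[C:8]#[CH:4]`, the cyclopropyl ring sits on C8 and C4 carries one hydrogen. C6-C8 and N3-C4 are the two bonds that form, and `C1CC1[c:8]1[cH:6][n:9][nH:3][cH:4]1` closes as a five-membered ring with the cyclopropyl group on C8.

The step drawn here, read from left to right, is a 1,3-dipolar cycloaddition of a nitrile imine to an alkyne.

The forecaster reasoned that bending this dipole toward the transition state should cost comparatively little and that its frontier orbitals should lie high. It reasoned that the alkyne would be stiffer to bend than an alkene, and that this should push the barrier up. The cyclopropyl group was expected to help as a mild donor, but contact with it at C8 should add a small penalty. The forecaster judged these effects against one another to reach its barrier. The forecaster reasoned that two pi bonds would be traded for two new sigma bonds. It expected the new ring to bring extra stabilisation and the high-energy dipole to be consumed, and it concluded that the reaction energy should be negative.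

For the energies, what follows is electronic energy at ωB97M-V/def2-TZVP on geometries from B3LYP-D3(BJ)/def2-SVP in the gas phase wherever nothing else is named, with each barrier counted from the separated molecules. The calculation yields a barrier in electronic energy above the separated molecules at ωB97M-V/def2-TZVP//B3LYP-D3(BJ)/def2-SVP in the gas phase that comes to 10.7 kcal/mol. The blind forecast of 11.0 kcal/mol for the barrier in electronic energy above the separated molecules at ωB97M-V/def2-TZVP//B3LYP-D3(BJ)/def2-SVP in the gas phase lies 0.3 kcal/mol over the calculated value and counts as a hit. Across the whole step it finds a reaction energy in electronic energy between the separate, relaxed molecules of the two sides at ωB97M-V/def2-TZVP//B3LYP-D3(BJ)/def2-SVP in the gas phase that comes to -109.0 kcal/mol. The blind forecast of -78.0 kcal/mol for the reaction energy in electronic energy between the separate, relaxed molecules of the two sides at ωB97M-V/def2-TZVP//B3LYP-D3(BJ)/def2-SVP in the gas phase lies 31.0 kcal/mol over the calculated value.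

The kinds of energy can now be taken in turn, beginning with zero-point energy, which leads to a barrier in electronic energy with zero-point energy above the separated molecules at ωB97M-V/def2-TZVP//B3LYP-D3(BJ)/def2-SVP in the gas phase that comes to 11.8 kcal/mol. Enthalpy comes next, with a barrier in enthalpy above the separated molecules at ωB97M-V/def2-TZVP//B3LYP-D3(BJ)/def2-SVP in the gas phase that comes to 11.3 kcal/mol. Free energy brings a barrier in free energy (harmonic, 1 atm) above the separated molecules at ωB97M-V/def2-TZVP//B3LYP-D3(BJ)/def2-SVP in the gas phase that comes to 22.4 kcal/mol.

The treatment of low modes after Grimme gives each vibration an entropy between that of a harmonic oscillator and that of a free rotor, the softer the vibration the closer to the rotor, while zero-point energy and enthalpy stay harmonic. With that treatment the calculation reaches a barrier in free energy (low modes after Grimme, 1 atm) above the separated molecules at ωB97M-V/def2-TZVP//B3LYP-D3(BJ)/def2-SVP in the gas phase that comes to 23.0 kcal/mol. A change of standard state brings a barrier in free energy (harmonic, 1 M) above the separated molecules at ωB97M-V/def2-TZVP//B3LYP-D3(BJ)/def2-SVP in the gas phase that comes to 20.5 kcal/mol and a barrier in free energy (low modes after Grimme, 1 M) above the separated molecules at ωB97M-V/def2-TZVP//B3LYP-D3(BJ)/def2-SVP in the gas phase that comes to 21.1 kcal/mol.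

Next comes the level of theory: on the geometries optimised at B3LYP-D3(BJ)/def2-SVP, the saddle point's and those of the minima on both sides, the barrier in electronic energy above the separated molecules in the gas phase comes to 8.0 kcal/mol at B3LYP-D3(BJ)/def2-SVP, 11.4 kcal/mol at B3LYP/6-31G(d), 8.9 kcal/mol at PBE0-D3(BJ)/def2-TZVP, 11.0 kcal/mol at ωB97X-D/6-311+G(d,p) and 10.7 kcal/mol at ωB97M-V/def2-TZVP.

Solvent comes last. Going from the gas phase to a conductor-like polarizable continuum model of acetonitrile at B3LYP-D3(BJ)/def2-SVP, in electronic energy, raises the barrier, counted from the separated molecules, by 2.4 kcal/mol. The second acetonitrile model is the density-based one: going from the gas phase to the SMD (solvation model based on density) continuum model of acetonitrile at B3LYP-D3(BJ)/def2-SVP, in electronic energy, raises the barrier, counted from the separated molecules, by 1.6 kcal/mol. For toluene, going from the gas phase to a conductor-like polarizable continuum model of toluene at B3LYP-D3(BJ)/def2-SVP, in electronic energy, raises the barrier, counted from the separated molecules, by 1.4 kcal/mol. The density-based model completes the set: going from the gas phase to the SMD (solvation model based on density) continuum model of toluene at B3LYP-D3(BJ)/def2-SVP, in electronic energy, moves the barrier, counted from the separated molecules, by 0.7 kcal/mol, which counts as about the same.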